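In `COC(=O)[C:4](S(C)(=O)=O)=[N+:3]=[N-:6].FC(F)(F)C[C:5]#[CH:8]>>COC(=O)[C@@:4]1(S(C)(=O)=O)[N:3]=[N:6][C:5](CC(F)(F)F)=[CH:8]1`, the bonds to be made are C4-C8 and N6-C5, and no bond between two atoms is broken outright.

As drawn, from left to right, this step is a 1,3-dipolar cycloaddition of a diazo compound to an alkyne.

What is the molecule on the left? It is `COC(=O)[C:4](=[N+:3]=[N-:6])S(C)(=O)=O`, a diazo compound whose carbon C4 carries a methyl ester group and a methylsulfonyl group beside the chain of N3 and N6. As drawn, N3 bears the positive formal charge, the terminal N6 bears the negative one, and C4 holds a double bond to N3.

What is its partner? It is `[CH:8]#[C:5]CC(F)(F)F`, an alkyne with its triple bond between C5 and C8. C8 stands at the end of the chain and bears one hydrogen. C5 bears a methylene group, and that methylene group bears a trifluoromethyl group.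

Which atoms meet? The diazo carbon C4 is joined to the alkyne end C8, and the terminal nitrogen N6 is joined to C5, the alkyne carbon with the methylene group.

What stands on the right? The product `COC(=O)[C@:4]1(S(C)(=O)=O)[CH:8]=[C:5](CC(F)(F)F)[N:6]=[N:3]1` has a ring of five atoms: C4, N3, N6, C5 and C8. Its C4 carries the ester group, the sulfonyl group, N3 and C8, and the product is drawn with one definite configuration at that centre.

Which bonds lose order? C4-N3 drops to a single bond. C8-C5, a triple bond in the alkyne, is a double bond in the ring. The product carries no formal charges.

All energies are electronic energies in the gas phase; by reaction energy is meant the difference between the separate, relaxed molecules of the two sides; only the level of the energy changes: the geometries are those of B3LYP-D3(BJ)/def2-SVP.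

This step's reaction energy is -43.4 kcal/mol at M06-2X/def2-TZVP and -48.9 kcal/mol at ωB97M-V/def2-TZVP: the reaction energy shifts by -5.5 kcal/mol.

Among the 479 steps counted for this class, shifts run from -6.2 kcal/mol to -4.4 kcal/mol in eight cases of ten, with a median of -5.3 kcal/mol; this step, one of those counted, lies inside that span.

With a further step of this class in hand, take 5.3 kcal/mol off the value at M06-2X/def2-TZVP, and the result estimates its reaction energy at ωB97M-V/def2-TZVP, give or take 0.9 kcal/mol, as far as that span reaches from the median; such a margin covers the move from one level to the other and says nothing of the error left at the second.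

Worked on this step, -43.4 kcal/mol less 5.3 kcal/mol makes -48.7 kcal/mol, where ωB97M-V/def2-TZVP gives -48.9 kcal/mol; 0.2 kcal/mol apart, inside the margin.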